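`CCc1cc[c:5]([O:8]/[C:2](C(F)(F)F)=[N:9]/C)cc1`

How high is the barrier when the ring carbon C5 trades O8 for N9, and what does the saddle point of that step look like?

Let's start with what the forecaster had to work with. The forecaster could see the structures and the bonds that change; it could see no energy, no length and no bond order. You can take the same starting point, so here is the step as drawn: `CCc1cc[c:5]([O:8]/[C:2](C(F)(F)F)=[N:9]/C)cc1>>CCc1cc[c:5]([N:9](C)[C:2](C(F)(F)F)=[O:8])cc1`. As drawn, from left to right, this step is a Chapman rearrangement.

Now read the drawing slowly. On the left, C5 belongs to a benzene ring and is bonded to O8. O8 is bonded to C2, and C2 carries the trifluoromethyl group and a double bond to N9. N9 bears a methyl group, and an ethyl group stands para to C5 on the ring. On the right, C5 is bonded to N9, and C2 has a double bond to O8. So C5-N9 forms, C5-O8 breaks, O8-C2 rises to a double bond and C2-N9 drops to a single bond.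

From there the forecaster built its argument. It reasoned that N9 would attack C5 in one concerted substitution at the ring. The forecaster pictured C5, O8, C2 and N9 held in one tight arrangement, and it judged that forcing N9 onto C5 there would be costly. It expected the ring to pay a further cost at the transition state. The forecaster thought the ethyl group would work against the step by destabilising a ring carrying negative charge. It thought the trifluoromethyl group would weaken N9 as a nucleophile but make O8 a better leaving partner, so that its net effect would be small. The forecaster reasoned from these costs to a figure for the enthalpy barrier.

The shape of the transition state came next. The forecaster argued that bond making and bond breaking at C5 would be coupled and that the driving force would be moderate. The forecaster concluded that the transition state would be central. It expected C5-N9 to be somewhat long and C5-O8 to be stretched to a similar length, slightly shorter.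

Now let's turn to the calculation, taking the geometry before any energy. The step has a genuine saddle point, with a single imaginary frequency of 621i cm-1. The new bond ends as C5-N9 measuring 1.43 Å at the product end of the path, and the optimised saddle point has C5-N9 measuring 1.94 Å at the transition state. The forecast of 1.95 Å for C5-N9 was 0.01 Å too long, which counts as a hit. The old bond begins as C5-O8 measuring 1.39 Å at the reactant end of the path, and the saddle point has C5-O8 measuring 1.82 Å at the transition state. The forecast of 1.90 Å for C5-O8 was 0.08 Å too long, which counts as a hit.

Lengths are only one way to locate a saddle point, so we need a second measure. By bond order is meant the Wiberg bond order in the IAO basis, by charge the IAO charge, at B3LYP-D3(BJ)/def2-SVP. The two bonds at the ring carbon show a C5-N9 bond order of 0.45 at the transition state and a C5-O8 bond order of 0.49. The two bonds around C2 show an O8-C2 bond order of 1.32 and a C2-N9 bond order of 1.58.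

Charges come next, atom by atom. On the oxygen, the path runs from O8 with a charge of -0.30 e at the reactant end of the path to O8 with a charge of -0.39 e at the transition state. On the nitrogen, it runs from N9 with a charge of -0.30 e at the reactant end of the path to N9 with a charge of -0.24 e at the transition state.

Next, look at the motion that carries the molecule across the saddle point. Of the stretching of the two forming and breaking bonds in the imaginary mode, C5-N9 makes up 40%. Then put the bonds on a common scale. C5-N9 has made 44% of its change in bond order at the transition state, and C5-O8 has made 49% of its change in bond order. On average the two forming and breaking bonds stand at 47% of their change in bond order, with a synchronicity of 0.95 at the transition state. The blind forecast that the transition state would be central holds: the saddle point is central. Along the whole route, the path has a single stage.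

That leaves the energies, which we have saved for the end. Barriers are counted from the reactant at its lowest located minimum; unless something else is named they are given in enthalpy, in the gas phase, at ωB97M-V/def2-TZVP//B3LYP-D3(BJ)/def2-SVP. The step as a whole comes with a reaction energy of -21.6 kcal/mol in enthalpy between the separate, relaxed molecules of the two sides at ωB97M-V/def2-TZVP//B3LYP-D3(BJ)/def2-SVP in the gas phase. For the climb itself, keeping the structures of the saddle point and of the minima on both sides as B3LYP-D3(BJ)/def2-SVP gave them, the barrier in enthalpy above the reactant at its lowest located minimum in the gas phase is 42.4 kcal/mol at B3LYP-D3(BJ)/def2-SVP, 40.5 kcal/mol at B3LYP-D3(BJ)/def2-TZVP, 46.5 kcal/mol at M06-2X/def2-TZVP, 40.8 kcal/mol at PBE0-D3(BJ)/def2-TZVP and 42.5 kcal/mol at ωB97M-V/def2-TZVP. The blind forecast of 40.0 kcal/mol for the barrier in enthalpy above the reactant at its lowest located minimum at ωB97M-V/def2-TZVP//B3LYP-D3(BJ)/def2-SVP in the gas phase was 2.5 kcal/mol too low.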